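I start with the drawing: `C1CC([NH2+:9][BH3-:8])C1.C1CC1[N:4]=[CH2:1]>>C1CC([NH:9][BH2:8])C1.C1CC1[NH:4][CH3:1]`. On the left, the cyclobutyl group sits on N9, and N9 also holds H9 and a second hydrogen. B8 is bonded to N9 and carries H8 and two further hydrogens. As drawn, N9 has a formal plus charge and B8 a formal minus charge. On the other molecule, the cyclopropyl group sits on N4, and N4 is double-bonded to C1, a methylene end.

As drawn, from left to right, this step is a transfer of two hydrogens from an amine borane to an imine.

Comparing the two sides, H9 leaves N9 for N4 and H8 leaves B8 for C1. Two bonds form, H9-N4 and H8-C1, and two break, H9-N9 and B8-H8. C1-N4 drops to a single bond. On the right-hand side both formal charges are gone, and the two rings stay as drawn. What I want from the calculation is where the hydrogens stand along the way and what the trip costs.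

In what comes next, energies are given in electronic energy at B3LYP-D3(BJ)/def2-SVP in the gas phase and a barrier is counted from the complex of the two partners, unless something else is named. Throughout, the charges are IAO charges and the bond orders are of Wiberg's kind, in the IAO basis.

Look at H9, with N9 on one side and N4 on the other, and at H8, with B8 on one side and C1 on the other. 2% into the stretch of the path in which the bonds change, the electronic energy at B3LYP-D3(BJ)/def2-SVP in the gas phase stands at 8.0 kcal/mol above the complex of the two partners; H9-N4 is 1.69 Å long (bond order 0.14), H8-C1 is 2.05 Å long (0.06), H9-N9 is 1.05 Å long (0.76), B8-H8 is 1.23 Å long (0.91).

Where on that stretch does the transition state lie? The transition state comes at 42% of the stretch of the path in which the bonds change. And how high is it? The calculation gives a barrier of 17.2 kcal/mol above the complex of the two partners, in electronic energy at B3LYP-D3(BJ)/def2-SVP in the gas phase. Beside that stands a barrier of 22.4 kcal/mol above the complex of the two partners, in electronic energy at ωB97M-V/def2-TZVP//B3LYP-D3(BJ)/def2-SVP in the gas phase.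

How far have the four bonds got there? At the transition state, H9-N4, H8-C1, H9-N9 and B8-H8 are about equally far along, and the four forming and breaking bonds have made 38% of their change in bond order at the transition state, on average: by that measure (under 40% early, over 60% late) it is early; where it lies on the way, in per cent of the stretch, is another measure.

The two new bonds both end on the atoms of the drawn double bond, N4 and C1. Do H9-N4 and H8-C1 change together, or one after the other? Along the path H9-N4 and H8-C1 change together. At what point on the stretch is each of them halfway? H9-N4 is half changed at 46% of the stretch of the path in which the bonds change, and H8-C1 is half changed at 48% of that stretch. And the two bonds that break, H9-N9 and B8-H8? H9-N9 is half changed at 45% of that stretch, and B8-H8 is half changed at 47% of that stretch. For this step, along the path the bonds change in one stage.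

Now turn to N9 and B8, which hand over H9 and H8, and to the distances that H9-N9 and B8-H8 have reached. 73% into the stretch of the path in which the bonds change, the electronic energy at B3LYP-D3(BJ)/def2-SVP in the gas phase stands at 5.8 kcal/mol below the complex of the two partners; H9-N4 is 1.02 Å long (bond order 0.82), H8-C1 is 1.13 Å long (0.81), H9-N9 is 1.76 Å long (0.08), B8-H8 is 1.73 Å long (0.13).

The point at 73% of that stretch is not the path's end: its energy stands 15.4 kcal/mol above the minimum at the product end of the path. For the step as a whole, the calculation has a reaction energy of -21.2 kcal/mol between the minima at the two ends of the path, in electronic energy at B3LYP-D3(BJ)/def2-SVP in the gas phase.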